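Start with the groups on the reacting atoms, in the reaction as drawn: `CC(=O)[C:7]#[N+:6][O-:5].c1csc([CH:8]=[CH2:4])c1>>CC(=O)[C:7]1=[N:6][O:5][CH2:4][C@H:8]1c1cccs1`. The step drawn here, read from left to right, is a 1,3-dipolar cycloaddition of a nitrile oxide to an alkene.

What sits where? On the left, `CC(=O)[C:7]#[N+:6][O-:5]` offers you a chain of three reacting atoms, C7, N6 and O5, with an acetyl group on C7, a formal plus charge on N6 and a formal minus charge on O5. Its partner `c1csc([CH:8]=[CH2:4])c1` has a thiophene ring on C8, joined through the ring carbon next to sulfur, and C8 holds one hydrogen. C4, the methylene end of the double bond, holds two hydrogens and no other group. What is new on the right? In `CC(=O)[C:7]1=[N:6][O:5][CH2:4][C@H:8]1c1cccs1` you find two new bonds: C7-C8 forms and O5-C4 forms. These close a ring of five atoms, running C7, N6, O5, C4, C8. Which bonds are gone? None breaks as drawn. The triple bond C7-N6 is a double bond on the product side, and C8-C4 drops to a single bond. Neither N6 nor O5 bears a formal charge on that side. C8 is now a stereocentre, drawn with one configuration.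

The geometries come from B3LYP-D3(BJ)/def2-SVP and stay the same at both levels; by reaction energy is meant the difference between the separate, relaxed molecules of the two sides; the comparison is of electronic energies in the gas phase. The reaction energy of this step is -46.6 kcal/mol at M06-2X/def2-TZVP, -50.4 kcal/mol at ωB97M-V/def2-TZVP, a shift of -3.8 kcal/mol. In this class, with 1,539 steps counted, the median shift is -4.3 kcal/mol and eight of ten fall between -5.1 kcal/mol and -3.3 kcal/mol; this step is among those counted and lies inside that span. Given a further step of the class, take 4.3 kcal/mol off its reaction energy at M06-2X/def2-TZVP to estimate the one at ωB97M-V/def2-TZVP, usually to within 1.0 kcal/mol, that span's farthest reach from its median; such a margin covers the move from one level to the other and says nothing of the error left at the second. For this step the rule yields -46.6 kcal/mol less 4.3 kcal/mol, that is -50.9 kcal/mol, where ωB97M-V/def2-TZVP gives -50.4 kcal/mol; 0.5 kcal/mol apart, inside the margin.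

How often such an estimate holds was counted on some computed cases of the class; for further cases it may hold less often.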